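How high is the barrier of this step, and how far does it differ from one calculation to the next: `[BH3-:4][NH3+:9].CCCC[C:2](C)=[O:5]>>[BH2:4][NH2:9].CCCC[C@@H:2](C)[OH:5]`?

Start with the bonds. Two have to be made, H9-O5 and H4-C2, and two have to be broken, H9-N9 and B4-H4. In addition, C2-O5 drops to a single bond.

Now find those atoms in the drawing. The left-hand molecule is `[BH3-:4][NH3+:9]`: one boron and one nitrogen joined to each other, with three hydrogens on each. Boron bears the formal minus charge and nitrogen the formal plus. H4 is one of the three hydrogens on B4, and H9 is one of the three on N9. The other partner is `CCCC[C:2](C)=[O:5]`, a ketone. Its carbonyl carbon C2 carries a methyl group and a butyl chain, and O5 is joined to C2 by the double bond.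

Follow each hydrogen in turn. H4 leaves B4 and ends up on C2. H9 leaves N9 and ends up on O5. Each hydrogen crosses from one molecule to the other, and the two arrive at the two ends of the same carbon-oxygen bond.

What remains of the left-hand molecule is `[BH2:4][NH2:9]`, with two hydrogens on boron, two on nitrogen and the formal charges gone. B4 and N9 stay joined. The ketone has become `CCCC[C@@H:2](C)[OH:5]`, a secondary alcohol. C2 now carries four different groups: the former H4, the methyl group, the butyl chain and O5. O5 carries the former H9. The product is drawn with one configuration at C2. The drawing puts all of these changes into one step.

The question now is how high the saddle point of that step lies.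

Each number in a solvent rests on single points at the gas-phase geometries, in electronic energy at B3LYP-D3(BJ)/def2-SVP, and is set against the gas phase; the barrier is counted from the complex of the two partners; up to 0.5 kcal/mol counts as about the same. The calculation gives this step a barrier of 13.7 kcal/mol in the gas phase. With the conductor-like model, acetonitrile raises the barrier by 3.9 kcal/mol; toluene raises it by 2.2 kcal/mol. With SMD, acetonitrile raises the barrier by 5.3 kcal/mol; toluene raises it by 2.6 kcal/mol. Between the conductor-like model and SMD the barrier differs most for acetonitrile: by 1.4 kcal/mol, SMD's being the higher. Charges are IAO charges.

The named atoms are H4, B4, H9 and N9 of the boron-nitrogen molecule and C2 and O5 of the ketone's carbonyl group; at them H9-O5 and H4-C2 form, H9-N9 and B4-H4 break, and C2-O5 drops to a single bond. At the transition state the named atoms bear 0.13 e less charge, signs aside, than at the reactant end of the path. Of every 100 steps computed alike whose named atoms bear over 0.10 e less charge, signs aside, at the transition state, acetonitrile in the conductor-like model lowers the barrier in 31, leaves it about the same in 36 and raises it in 33: this step is one of the 33 with the higher barrier; in SMD acetonitrile raises this step's barrier.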